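Start with me at the reactant end of the path, where no bond has started to change, and read the reaction as drawn: `C[C:6](C)(/[CH:5]=[CH:3]/[N+](=O)[O-])[S:9][C:2]#[N:1]>>C[C:6](C)=[CH:5][C@@H:3]([N+](=O)[O-])[N:1]=[C:2]=[S:9]`. On the left, S9 is bonded to C6, which carries two methyl groups, and S9 is also bonded to C2, which has a triple bond to N1. From C6 you go on to C5, and C5 has a double bond to C3, which bears the nitro group. On the right, you find N1 bonded to C3, C2 between N1 and S9 with a double bond to each, and a double bond between C6 and C5.

Now list the changes with me. N1-C3 forms. S9-C6 breaks. C2-S9 rises to a double bond, C6-C5 rises to a double bond, and C5-C3 drops to a single bond. N1-C2 is drawn triple on the left and double on the right. Walk around the atoms N1, C2, S9, C6, C5 and C3 and you have the reacting atoms; at the transition state they form a ring of six.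

The step drawn here, read from left to right, is a [3,3]-sigmatropic rearrangement of an allylic cyanate or thiocyanate to an isocyanate or isothiocyanate.

You will need two conventions for what comes next. Unless something else is named, an energy here is an electronic energy at B3LYP-D3(BJ)/def2-SVP in the gas phase and a barrier is counted from the minimum at the reactant end of the path. Bond orders are Wiberg bond orders in the IAO basis.

Now fix your eye on N1-C3, the bond that has to form, and S9-C6, the bond that has to break. In the calculation, 1% into the stretch of the path in which the bonds change, the electronic energy at B3LYP-D3(BJ)/def2-SVP in the gas phase stands at 5.9 kcal/mol above the minimum at the reactant end of the path; N1-C3 is 2.80 Å long (bond order 0.02), S9-C6 is 2.03 Å long (0.79).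

Do these two bonds change together or one after the other? Along the path S9-C6 changes before N1-C3. Where on the stretch is each of them midway through its change? S9-C6 is half changed at 31% of the stretch of the path in which the bonds change, and N1-C3 is half changed at 58% of that stretch. Along the path the bonds change in one stage.

Where does the transition state lie? The transition state is reached at 47% of the stretch of the path in which the bonds change. Stay with N1-C3 and S9-C6 at this spot on the path. On the computed path, 47% into the stretch of the path in which the bonds change, the electronic energy at B3LYP-D3(BJ)/def2-SVP in the gas phase stands at 18.1 kcal/mol above the minimum at the reactant end of the path; N1-C3 is 2.13 Å long (bond order 0.29), S9-C6 is 2.75 Å long (0.23). Which of the two has come further by then? At the transition state, S9-C6 is further along than N1-C3. And how would you class this transition state, judged by all the bond changes? Judged by how far the bond changes have come at the transition state, 51% on average (under 40% early, over 60% late), the transition state is central; the per cent of the stretch says where it lies on the way, which is another measure.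

How high is the barrier? The calculation gives an 18.1 kcal/mol barrier above the minimum at the reactant end of the path, in electronic energy at B3LYP-D3(BJ)/def2-SVP in the gas phase. Beside it stands a 28.0 kcal/mol barrier above the minimum at the reactant end of the path, in electronic energy at ωB97M-V/def2-TZVP//B3LYP-D3(BJ)/def2-SVP in the gas phase.

Finally, the path goes on beyond the point at 47% of the stretch of the path in which the bonds change: the energy there is still 31.0 kcal/mol above the minimum at the product end of the path. The calculation assigns the step a -12.9 kcal/mol reaction energy between the minima at the two ends of the path, in electronic energy at B3LYP-D3(BJ)/def2-SVP in the gas phase. With the geometries unchanged, a better level, ωB97M-V/def2-TZVP, gives this step a reaction energy of -4.8 kcal/mol.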